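Start with what the forecaster could see, and what it could not. It had the two structures, the bonds that change, the level and the medium; it had no number from any calculation, and you should put yourself in that same position now. Here is the reaction: `C[S:7]Cc1ccccc1Cl.C[CH:9](C)[Br:1]>>C[S@@+:7](Cc1ccccc1Cl)[CH:9](C)C.[Br-:1]`. As drawn, from left to right, this step is a bimolecular alkylation of a sulfide by an alkyl halide to a sulfonium salt. Partner A is `C[S:7]Cc1ccccc1Cl`, which bears S7, and partner B is `C[CH:9](C)[Br:1]`, which bears Br1 and C9.

Read the drawing with me. S7 carries a methyl group and a benzyl group, and the ring of that benzyl group has a chlorine next to the carbon that bears the side chain. C9 carries two methyl groups, a hydrogen and Br1. S7-C9 forms, C9-Br1 breaks, and the products are a sulfonium cation and a bromide anion.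

What can someone reason from this drawing alone? The forecaster reasoned that the sulfur would attack C9 from the side opposite Br1. It thought the benzyl group with its chlorine would draw some density away from sulfur and leave a somewhat weaker nucleophile. The two methyl groups on C9 should make that approach harder, and a good leaving group such as bromide should keep the barrier from climbing too far. From these opposing effects the forecaster inferred a definite value for the barrier. And the transition state? The forecaster pictured S7-C9 and C9-Br1 as two long partial bonds of like length. It concluded that such a pair would mark a central transition state.

Now open the calculation, and begin with the bond that breaks. The calculation starts from C9-Br1 measuring 2.03 Å at the reactant end of the path and arrives at C9-Br1 measuring 2.71 Å at the transition state. The forecast of 2.45 Å for C9-Br1 was 0.26 Å too short.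

What about the bond that forms? The path closes with S7-C9 measuring 1.86 Å at the product end of the path. Against that stands S7-C9 measuring 2.67 Å at the transition state. The forecast of 2.45 Å for S7-C9 was 0.22 Å too short.

How far has each bond come at that point? The bond orders are of Wiberg's kind, in the IAO basis and the charges are IAO charges, at B3LYP-D3(BJ)/ma-def2-SVP (with p functions on hydrogen). In the optimised saddle structure you find a bond order of 0.28 for S7-C9 at the transition state and a bond order of 0.35 for C9-Br1. Set against the ends of the path, S7-C9 has covered 30% of the way to its product bond order. Likewise, C9-Br1 has covered 63% of the way to its product bond order. At the transition state, C9-Br1 is further along than S7-C9. On average the two forming and breaking bonds stand at 47% of their change in bond order at the transition state, with a synchronicity of 0.65 at the transition state. Along the path the bonds change in one stage. The blind forecast that the transition state would be central holds: the transition state is central.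

Now follow the charge, and keep your eye on the bromine. Its charge runs from -0.19 e on Br1 at the reactant end of the path to -0.72 e on Br1 at the transition state. On the sulfur, the span runs from 0.04 e on S7 at the reactant end of the path to 0.21 e on S7 at the transition state. Counted over whole molecules, partner A has given up 0.23 e of charge at the transition state, and partner B has taken up 0.23 e of charge at the transition state. Which pairing of frontier orbitals lies closer in energy? The gap from the HOMO of partner A to the LUMO of partner B at B3LYP-D3(BJ)/ma-def2-SVP (with p functions on hydrogen), 5.7 eV, is smaller than the gap from the HOMO of partner B to the LUMO of partner A at B3LYP-D3(BJ)/ma-def2-SVP (with p functions on hydrogen), 6.7 eV.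

What does all this cost? Energies are given in electronic energy at ωB97M-V/def2-TZVP//B3LYP-D3(BJ)/ma-def2-SVP (with p functions on hydrogen) in a conductor-like polarizable continuum model of acetonitrile, unless something else is named, and a barrier is counted from the separated molecules; the geometries were optimised in that medium too. Begin with the price of reaching the saddle geometry, split between the two partners. The 0.7 kcal/mol of electronic energy to distort partner A, the 21.3 kcal/mol of electronic energy to distort partner B and the electronic interaction energy of -9.5 kcal/mol between them add up to the barrier of 12.5 kcal/mol in electronic energy above the separated molecules at B3LYP-D3(BJ)/ma-def2-SVP (with p functions on hydrogen) in a conductor-like polarizable continuum model of acetonitrile. What part does the medium play in that climb? Going from the gas phase to a conductor-like polarizable continuum model of acetonitrile at B3LYP-D3(BJ)/ma-def2-SVP (with p functions on hydrogen), both on the geometries optimised in a conductor-like polarizable continuum model of acetonitrile, in electronic energy, lowers the barrier, counted from the separated molecules, by 9.5 kcal/mol. And the two ends of the reaction? The step as a whole comes with a reaction energy of -4.8 kcal/mol in electronic energy between the separate, relaxed molecules of the two sides at ωB97M-V/def2-TZVP//B3LYP-D3(BJ)/ma-def2-SVP (with p functions on hydrogen) in a conductor-like polarizable continuum model of acetonitrile.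

Finally, how high is the barrier across the different methods? On the geometries optimised at B3LYP-D3(BJ)/ma-def2-SVP (with p functions on hydrogen), the saddle point's and those of the minima on both sides, the barrier in electronic energy above the separated molecules in a conductor-like polarizable continuum model of acetonitrile comes to 12.5 kcal/mol at B3LYP-D3(BJ)/ma-def2-SVP (with p functions on hydrogen), 13.6 kcal/mol at B3LYP-D3(BJ)/def2-TZVP, 20.8 kcal/mol at M06-2X/def2-TZVP, 20.2 kcal/mol at ωB97X-D/def2-TZVP and 20.0 kcal/mol at ωB97M-V/def2-TZVP. The blind forecast of 25.0 kcal/mol for the barrier in electronic energy above the separated molecules at ωB97M-V/def2-TZVP//B3LYP-D3(BJ)/ma-def2-SVP (with p functions on hydrogen) in a conductor-like polarizable continuum model of acetonitrile was 5.0 kcal/mol too high.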